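Both reactions pair an azide with one and the same nitroalkene, `C/C=C/[N+](=O)[O-]`, and they differ only in the group on the azide's substituted nitrogen. In the methyl member the azide is `CN=[N+]=[N-]`, and in the allyl member it is `C=CCN=[N+]=[N-]`. The labelled step, drawn for the methyl member, is `C[N:8]=[N+:5]=[N-:4].C/[CH:7]=[CH:6]/[N+](=O)[O-]>>C[N:8]1[N:5]=[N:4][C@@H:7](C)[C@@H:6]1[N+](=O)[O-]`. Two bonds form: N8 closes onto C6, the carbon that bears the nitro group, and the terminal nitrogen N4 closes onto C7, the carbon that bears a methyl group. The changed group thus sits directly on an atom that gains a bond, and the new partner of that atom is the nitro-bearing carbon. The allyl group carries a terminal double bond one carbon removed from N8, and that double bond takes no part in the drawn change.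

The forecaster reasoned that the two groups would act nearly alike on the azide. It argued that each group was bound to N8 through a saturated carbon. The forecaster expected the unconjugated allyl double bond to shift the azide's frontier orbital only marginally. The forecaster thought the allyl group would take up more room beside the nitro-bearing carbon. It reasoned that the chain could rotate away and that the effect on the barrier should be small. The forecaster concluded that the two barriers would be essentially the same, with the methyl member very slightly below the allyl member.

Unless something else is named, an energy here is an electronic energy at ωB97M-V/def2-TZVP on geometries from B3LYP-D3(BJ)/def2-SVP in the gas phase and a barrier is counted from the separated molecules. The blind forecast that the two barriers would come out about the same does not hold: the barrier in electronic energy above the separated molecules at ωB97M-V/def2-TZVP//B3LYP-D3(BJ)/def2-SVP in the gas phase for the allyl member, 19.1 kcal/mol, is higher than that for the methyl member, 17.3 kcal/mol. On the size of the gap, the blind forecast of 0.4 kcal/mol for the gap between the two barriers in electronic energy above the separated molecules at ωB97M-V/def2-TZVP//B3LYP-D3(BJ)/def2-SVP in the gas phase came out 1.4 kcal/mol too small. In the calculation, the barrier in electronic energy above the separated molecules at ωB97M-V/def2-TZVP//B3LYP-D3(BJ)/def2-SVP in the gas phase of the allyl member lies 1.8 kcal/mol above that of the methyl member.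

What do the two transition states look like? Bond orders are Wiberg bond orders in the IAO basis and charges are IAO charges, at B3LYP-D3(BJ)/def2-SVP. At each transition state the reacting atoms form a ring of five atoms. The changed group stands on N8. The bond to ask about next is N8-C6, with N4-C7 beside it at the other end of the ring. For these two bonds, N8-C6 at the transition state of the methyl member, 2.13 Å, is longer than N4-C7, 2.04 Å, while N8-C6 at the transition state of the allyl member, 2.10 Å, is longer than N4-C7, 2.05 Å. Across the pair, the two members are about the same in the N8-C6 distance, the N4-C7 distance, the charge on N8, the charge on N4, the charge on C6 and the charge on C7, all at the transition state. As for the position on the path, the transition state is early in both members.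

The step ends in `C[C@@H]1N=NN(C)[C@H]1[N+](=O)[O-]` for the methyl member and in `C=CCN1N=N[C@@H](C)[C@@H]1[N+](=O)[O-]` for the allyl member. The reaction energy in electronic energy between the separate, relaxed molecules of the two sides at ωB97M-V/def2-TZVP//B3LYP-D3(BJ)/def2-SVP in the gas phase for the methyl member, -33.0 kcal/mol, and that for the allyl member, -33.5 kcal/mol, are about the same. Last comes the pair of barriers at the level that gave the geometries: the barrier in electronic energy above the separated molecules at B3LYP-D3(BJ)/def2-SVP in the gas phase for the methyl member, 11.6 kcal/mol, and that for the allyl member, 11.5 kcal/mol, are about the same.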